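`CS[c:1]1o[cH:8][cH:9][cH:5]1.Fc1cc(F)cc([CH:2]=[O:7])c1`

The ring to keep in view has six atoms, C1, C5, C9, C8, O7 and C2, and the methylthio member shows it as drawn: `CS[c:1]1o[cH:8][cH:9][cH:5]1.Fc1cc(F)cc([CH:2]=[O:7])c1>>CS[C@@:1]12O[C@@H:8]([CH:9]=[CH:5]1)[O:7][C@@H:2]2c1cc(F)cc(F)c1`. Walk around it once. C1, C5, C9 and C8 belong to the five-membered ring of `CS[c:1]1[cH:5][cH:9][cH:8]o1`, while C2 and O7 are the carbonyl carbon and oxygen of the aldehyde `[O:7]=[CH:2]c1cc(F)cc(F)c1`. Two bonds form: C1-C2 and C8-O7. As drawn, C2-O7 drops to a single bond, C1-C5 drops to a single bond, C9-C8 drops to a single bond, and C5-C9 gains double-bond character. No connection between atoms is lost on the drawing. The ring oxygen, which carries no label, stays attached to C1 and to C8 and ends up as a bridge across the new six-membered ring.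

Worth noting what each reacting carbon looks like on the product side. C8 holds a hydrogen and sits between two oxygens, the bridge and O7. C2 holds a hydrogen, the difluorinated aryl ring, O7 and C1. C1 has four neighbours: the bridge oxygen, C5, C2 and the group.

That group is the one thing that varies, and it sits directly on a reacting atom, at one end of the new C1-C2 bond. The aldehyde stays the same throughout. The other three ring partners are the bromo compound `Br[c:1]1[cH:5][cH:9][cH:8]o1`, the methoxy compound `CO[c:1]1[cH:5][cH:9][cH:8]o1` and the ethyl compound `CC[c:1]1[cH:5][cH:9][cH:8]o1`. The atom tied to C1 is different each time: sulfur, bromine, oxygen, carbon. Sorting by what is drawn, methylthio and methoxy pair up, each with a single atom linking a methyl to C1. Bromo is one atom with nothing beyond it. Ethyl stands apart as the group joined through carbon. C8 carries its hydrogen in all four members, so the two ring carbons taking new bonds differ on the drawing in every case. The reacting atoms form a ring of six in all four members, so ring size gives no way of sorting them.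

Open questions for these notes: how high is the climb in each member, and where does the product lie? Energies come next, with the convention stated once: the level is ωB97M-V/def2-TZVP//B3LYP-D3(BJ)/def2-SVP in the gas phase, the energies are given in electronic energy and a barrier is counted from the separated molecules, unless something else is named. Each member's transition state is the exo one; the endo paths are not compared here.

Start with sulfur and bromine on C1: the barrier in electronic energy above the separated molecules at ωB97M-V/def2-TZVP//B3LYP-D3(BJ)/def2-SVP in the gas phase for the methylthio member, 24.4 kcal/mol, and that for the bromo member, 23.7 kcal/mol, are about the same. Oxygen on C1 brings a 23.8 kcal/mol barrier in electronic energy above the separated molecules at ωB97M-V/def2-TZVP//B3LYP-D3(BJ)/def2-SVP in the gas phase for the methoxy member. Next to these stands a 22.8 kcal/mol barrier in electronic energy above the separated molecules at ωB97M-V/def2-TZVP//B3LYP-D3(BJ)/def2-SVP in the gas phase for the ethyl member. The whole set spans a range of 1.6 kcal/mol between the lowest and the highest value of the barrier in electronic energy above the separated molecules at ωB97M-V/def2-TZVP//B3LYP-D3(BJ)/def2-SVP in the gas phase in the series.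

And the other side of the step, the bicyclic product `CS[C@@:1]12[CH:5]=[CH:9][C@@H:8]([O:7][C@@H:2]1c1cc(F)cc(F)c1)O2`? Its three siblings carry their own group on C1 in the same skeleton. Sulfur on C1 ends with a reaction energy of 2.3 kcal/mol in electronic energy between the separate, relaxed molecules of the two sides at ωB97M-V/def2-TZVP//B3LYP-D3(BJ)/def2-SVP in the gas phase for the methylthio member. Bromine on C1 ends with a reaction energy of 1.0 kcal/mol in electronic energy between the separate, relaxed molecules of the two sides at ωB97M-V/def2-TZVP//B3LYP-D3(BJ)/def2-SVP in the gas phase for the bromo member. Oxygen on C1 comes with a reaction energy of -0.1 kcal/mol in electronic energy between the separate, relaxed molecules of the two sides at ωB97M-V/def2-TZVP//B3LYP-D3(BJ)/def2-SVP in the gas phase for the methoxy member. Carbon on C1 comes with a reaction energy of 1.3 kcal/mol in electronic energy between the separate, relaxed molecules of the two sides at ωB97M-V/def2-TZVP//B3LYP-D3(BJ)/def2-SVP in the gas phase for the ethyl member.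

Now the saddle point itself, and the bookkeeping for it: charges are IAO charges and bond orders are Wiberg bond orders in the IAO basis, at B3LYP-D3(BJ)/def2-SVP. Where along the path does it stand? The transition state is central in all four members.

Which of the two new bonds has come further, and does the group on C1 shift that? Take the members one at a time. With sulfur on C1, the optimised structure has lengths of 2.04 Å for C1-C2 and 1.80 Å for C8-O7 at the transition state of the methylthio member. Here C8-O7 and C1-C2 are about equally far along at the transition state of the methylthio member. Bromine on C1 gives lengths of 2.00 Å for C1-C2 and 1.86 Å for C8-O7 at the transition state of the bromo member. Oxygen on C1 brings lengths of 2.01 Å for C1-C2 and 1.84 Å for C8-O7 at the transition state of the methoxy member, and C1-C2 and C8-O7 are about equally far along at the transition state of the methoxy member. With ethyl on C1, the calculation finds lengths of 1.96 Å for C1-C2 and 1.88 Å for C8-O7 at the transition state of the ethyl member.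

Last come the charges, one atom at a time, beginning with the atom that carries the group. What does C1 hold at the saddle point? In rising order of the charge on C1 at the transition state: the methylthio member, 0.04 e; the bromo member, 0.07 e; the ethyl member, 0.18 e; the methoxy member, 0.35 e.

What about its new partner, C2? Sulfur on C1 goes with 0.09 e on C2 at the transition state of the methylthio member, and bromine on C1 goes with 0.12 e on C2 at the transition state of the bromo member. Oxygen on C1 goes with 0.07 e on C2 at the transition state of the methoxy member, and carbon on C1 goes with 0.11 e on C2 at the transition state of the ethyl member.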